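Let us put the reactant on the board, `FC(F)[C@@H:6]1[CH:2]=[CH:5][CH:3]=[CH:8]1`, and read it as drawn. We have a five-membered carbon ring. C6 is the one saturated ring carbon: it carries the difluoromethyl group and the hydrogen H6. On either side of C6 sit C2 and C8, each the end of a double bond, and C5 and C3 close the ring between them. Now the product, `FC(F)[C:6]1=[CH:2][CH:5]=[CH:3][CH2:8]1`. H6 has left C6 and stands on the neighbouring ring atom C8. In bonds, H6-C6 breaks and H6-C8 forms. The double bonds move around the ring with it: C6-C2 rises to a double bond, C2-C5 drops to a single bond, C5-C3 rises to a double bond, and C3-C8 drops to a single bond. The difluoromethyl group stays on C6, which is now an end of the diene.

What would one say with only these drawings in hand? The forecaster pictured a hydrogen shift over the diene with a single saddle point, and it expected the path to run smoothly with no intermediate. The forecaster reasoned that the hydrogen would give up one carbon as it takes hold of the other, so that neither bond would change ahead of its partner. The forecaster judged that the bridging arrangement should be close to symmetric, and it concluded that the saddle point would be central. For the height, the forecaster thought that the fluorines should weaken the bond from C6 to the hydrogen somewhat, and that a slightly more stable product should help as well. It expected a barrier a shade under the value it thought usual for shifts of this kind.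

Now we walk the path from the reactant end. Two conventions before any number goes on the board. For the energies, barriers are counted from the minimum at the reactant end of the path; unless something else is named they are given in electronic energy, in the gas phase, at B3LYP-D3(BJ)/def2-SVP. For the bonds, by bond order is meant the Wiberg bond order in the IAO basis, by charge the IAO charge.

Our eyes stay on H6 and its two carbon partners. On the way up, at 28% of the stretch of the path in which the bonds change the electronic energy at B3LYP-D3(BJ)/def2-SVP in the gas phase is 19.9 kcal/mol above the minimum at the reactant end of the path, with H6-C8 at 1.57 Å (bond order 0.15), H6-C6 at 1.17 Å (0.71). Where is the top? In the calculation the transition state lies at 51% of the stretch of the path in which the bonds change. The climb to it comes out as a barrier of 27.0 kcal/mol in electronic energy above the minimum at the reactant end of the path at B3LYP-D3(BJ)/def2-SVP in the gas phase. Beside it we write the single-point check on the same geometry, a barrier of 27.9 kcal/mol in electronic energy above the minimum at the reactant end of the path at ωB97M-V/def2-TZVP//B3LYP-D3(BJ)/def2-SVP in the gas phase.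

How do the two bonds to hydrogen stand up there? H6-C6 and H6-C8 are about equally far along at the transition state.

Next we go to the product end and look at the same two distances again. There, at 97% of the stretch of the path in which the bonds change the electronic energy at B3LYP-D3(BJ)/def2-SVP in the gas phase is 8.1 kcal/mol above the minimum at the reactant end of the path, with H6-C8 at 1.13 Å (bond order 0.85), H6-C6 at 1.85 Å (0.04).

That leaves the tally against what was said in advance. On the height of the climb, the blind forecast of 24.0 kcal/mol for the barrier in electronic energy above the minimum at the reactant end of the path at B3LYP-D3(BJ)/def2-SVP in the gas phase lies 3.0 kcal/mol under the calculated value. The blind forecast that the transition state would be central holds: judged by how far the bond changes have come, the transition state is central. As for the sequence of H6-C6 and H6-C8, the forecast that the two bonds would change together along the path is left without a verdict here. And for the shape of the profile: the forecast that the path would run in one stage holds: the path runs in one stage.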